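`C[C@H:5]1[C:1](=O)[CH:9]=[C:8]1c1ccccn1`

The reactant holds a four-membered carbon ring and, outside it, a six-membered pyridine ring. C1 is the carbonyl carbon of the four-membered ring, and its neighbours there are C5 and C9. C5 is the stereocentre: it carries a methyl group and a hydrogen and is joined to C8. C9 carries a hydrogen and stands in a double bond to C8. C8 carries the pyridine ring, attached through the ring carbon next to the nitrogen. Each ring carbon can thus be told apart by what sits on it: oxygen on C1, methyl on C5, pyridine on C8, hydrogen on C9.

The reaction as drawn is `C[C@H:5]1[C:1](=O)[CH:9]=[C:8]1c1ccccn1>>C/[CH:5]=[C:8](\c1ccccn1)[CH:9]=[C:1]=O`. As drawn, from left to right, this step is an electrocyclic ring opening of a cyclobutenone to a vinylketene. Reading the two sides against each other, C1-C5 breaks, so the four-membered ring is gone on the right. C1-C9 rises to a double bond, C8-C5 rises to a double bond, and C9-C8 drops to a single bond. The right-hand side is therefore an open chain: the methyl group on C5, then C5 joined to C8, which keeps the pyridine ring, then C9, then C1 with its oxygen. The pyridine ring is drawn alike on both sides.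

Two conventions apply to the path. Charges are IAO charges and bond orders are Wiberg bond orders in the IAO basis. Energies are given in electronic energy at B3LYP-D3(BJ)/def2-SVP in the gas phase, unless something else is named, and a barrier is counted from the minimum at the reactant end of the path. The path has a single stage. The bond to watch along the path is C1-C5, the one that breaks, through its length and its bond order. Once 27% of the stretch of the path in which the bonds change lies behind, the electronic energy at B3LYP-D3(BJ)/def2-SVP in the gas phase has come to 18.9 kcal/mol above the minimum at the reactant end of the path; C1-C5 measures 1.86 Å (bond order 0.72). At what place on the path does C1-C5 reach the midpoint of its change? C1-C5 reaches half of its change at 48% of the stretch of the path in which the bonds change. Where does the transition state lie? The transition state comes at 51% of that stretch. How far has C1-C5 changed there? At the transition state the breaking bond stands at 56% of its change in bond order; under 40% counts as early and over 60% as late, so it is central; the per cent of the stretch measures something else, the place on the way. How high is the barrier? The calculation finds a barrier in electronic energy above the minimum at the reactant end of the path at B3LYP-D3(BJ)/def2-SVP in the gas phase that comes to 25.7 kcal/mol. Beside it stands a barrier in electronic energy above the minimum at the reactant end of the path at ωB97M-V/def2-TZVP//B3LYP-D3(BJ)/def2-SVP in the gas phase that comes to 28.8 kcal/mol. The bond to read at the transition state is again C1-C5. Once 51% of the stretch of the path in which the bonds change lies behind, the electronic energy at B3LYP-D3(BJ)/def2-SVP in the gas phase has come to 25.7 kcal/mol above the minimum at the reactant end of the path; C1-C5 measures 2.09 Å (bond order 0.43). The point at 51% of that stretch is not the path's end: its energy stands 24.0 kcal/mol above the minimum at the product end of the path. The calculation gives a reaction energy of 1.7 kcal/mol in electronic energy between the minima at the two ends of the path at B3LYP-D3(BJ)/def2-SVP in the gas phase.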